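How does this ether rearrange, and how high is its barrier?

The ring of reacting atoms at the saddle point has six atoms and is a boat, and the reaction as drawn tells you which six: `CCC/[CH:2]=[CH:4]/[O:6][CH2:9][CH:1]=[CH2:7]>>CCC[C@H:2]([CH2:7][CH:1]=[CH2:9])[CH:4]=[O:6]`. Let us take it slowly, one side at a time. On the left, read along the ether from C2 to C7. C2 is double-bonded to C4, C4 is joined to O6, O6 is joined to C9, C9 is joined to C1, and C1 is double-bonded to C7. So the stretch has a carbon-carbon double bond at each end, with the oxygen and the methylene carbon C9 between them. C2 also bears the propyl group, and C7 is a methylene end.

Now turn to the right-hand side and look for what is different. C2 and C7 are bonded there, so C2-C7 is a new bond, and it joins the two ends of the stretch. O6 no longer touches C9, so O6-C9 breaks. That makes one bond formed and one broken, and the other four changes are changes of order. C4-O6 rises to a double bond, which gives the aldehyde group at C4. C9-C1 rises to a double bond, which makes C9 the new methylene end. C2-C4 drops to a single bond, and C1-C7 drops to a single bond. Count the links around the ring at the saddle point: all six of them change in this step. Each side of the reaction has two double bonds, but they stand in different places.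

The three carbons C9, C1 and C7 were attached to oxygen through C9, and they are attached to carbon through C7 in the product. C2 now carries four different groups: a hydrogen, the propyl group, the aldehyde group and this allyl group. What remains is the height of the pass.

Each number in a solvent rests on single points at the gas-phase geometries, in electronic energy at B3LYP-D3(BJ)/def2-SVP, and is set against the gas phase; the barrier is counted from the minimum at the reactant end of the path; up to 0.5 kcal/mol counts as about the same. For this rearrangement the calculation finds a barrier of 30.3 kcal/mol in the gas phase. Acetonitrile lowers the barrier by 1.5 kcal/mol in the conductor-like model and lowers it by 1.2 kcal/mol in SMD. Toluene lowers the barrier by 0.8 kcal/mol in the conductor-like model and lowers it by 0.7 kcal/mol in SMD. Acetonitrile leaves the barrier 0.7 kcal/mol below where toluene leaves it, both in the conductor-like model. By charge is meant the IAO charge. The labelled atoms are C2, C4, O6, C9, C1 and C7 as drawn, and the bonds that change at them are C2-C7, which forms, O6-C9, which breaks, C4-O6 and C9-C1, which rise to double bonds, and C2-C4 and C1-C7, which drop to single bonds. The labelled atoms bear 0.18 e more charge, whatever its sign, at the transition state than at the reactant end of the path. Take 100 steps computed alike whose labelled atoms bear over 0.10 e more charge, signs aside, at the transition state: acetonitrile in the conductor-like model lowers the barrier in 73 of them, leaves it about the same in 20 and raises it in 7; this step is among the 73 with the lower barrier; in SMD acetonitrile lowers this step's barrier.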